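Let us put on the board what the forecaster could see, and what not. It saw the two drawn structures, the reactant `C=[CH:7][NH:1][C:4](ON)=[O:9]` and the product `[H]/[N:1]=[C:4](\ON)[O:9][CH:7]=C`, the bonds that change, and the level and medium of the calculation. It saw no number.

We read the drawings ourselves. In the reactant the vinyl carbon C7 is bonded to N1, and N1 is bonded to C4, which carries the carbonyl oxygen O9 and the aminooxy group. In the product C7 sits on O9. So C7-N1 breaks and C7-O9 forms. C4-N1 rises to a double bond, and C4-O9 drops to a single bond. The four atoms N1, C4, O9 and C7 make up the ring of the transition state.

Now the forecaster's reasoning. The forecaster argued that a four-centre shift of this kind is orbitally disfavoured, so the barrier should be high whatever the substituents. It reasoned that the migrating carbon cannot invert and that the small ring would force poor overlap. The forecaster thought that the vinyl group might take up some electron density, and that the aminooxy group should ease the barrier only slightly. The forecaster held that the product would be the less stabilised side. From that it expected a transition state with the look of the product. The forming bond should then be already fairly short, and the breaking bond was expected to be well stretched and the longer of the two.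

Then we turn to the calculation, geometry before energy. At the saddle point the calculation gives 1.81 Å for C7-O9 and 1.91 Å for C7-N1 at the transition state. For how far the bonds have changed we need a convention: by bond order is meant the Wiberg bond order in the IAO basis, by charge the IAO charge, at B3LYP-D3(BJ)/def2-SVP on the data set's geometries. With that, the calculation gives a C7-O9 bond order of 0.49 at the transition state and a C7-N1 bond order of 0.47. On how far each has come: C7-O9 stands at 49% of its change in bond order, and C7-N1 stands at 56% of its change in bond order. For the pair, the two forming and breaking bonds have made 53% of their change in bond order on average. The two bonds inside the carbamate unit show a C4-N1 bond order of 1.50 and a C4-O9 bond order of 1.27.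

Next the energies, and again a convention: unless something else is named, an energy here is an electronic energy at B3LYP-D3/TZVP in the gas phase, and a barrier is counted from the reactant as the data set optimised it on its own. The energies are the RGD1 data set's own, at B3LYP-D3/TZVP; the set assigned the saddle point to this reaction with a trained classifier and reports no path followed from it at a DFT level; bond orders and charges are ours, at B3LYP-D3(BJ)/def2-SVP on the data set's geometries. The calculation gives a 76.1 kcal/mol barrier in electronic energy at B3LYP-D3/TZVP in the gas phase (above the reactant as the data set optimised it on its own). Between the two sides it gives a reaction energy of 30.4 kcal/mol in electronic energy at B3LYP-D3/TZVP in the gas phase (between the molecules of the two sides, each as the data set optimised it on its own). For the way back it gives a reverse barrier of 45.7 kcal/mol in electronic energy at B3LYP-D3/TZVP in the gas phase (above the product as the data set optimised it on its own).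

Now we go through the verdicts, item by item. On the forming bond: the blind forecast of 1.90 Å for C7-O9 at the transition state came out 0.09 Å too long, which counts as a hit. On the breaking bond: the forecast of 2.02 Å for C7-N1 came out 0.11 Å too long, which counts as a hit. On the look of the saddle point: the blind forecast that the transition state would be late does not hold: this is a central transition state. On the height: the blind forecast of 45.0 kcal/mol for the barrier in electronic energy at B3LYP-D3/TZVP in the gas phase (above the reactant as the data set optimised it on its own) came out 31.1 kcal/mol too low.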